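`C/[N+:6]([O-:7])=[CH:2]/C1CC1.FC(F)(F)C[C:4]#[CH:1]>>C[N:6]1[O:7][CH:1]=[C:4](CC(F)(F)F)[C@H:2]1C1CC1`

`C=C/[CH:2]=[N+:6](/C)[O-:7].FC(F)(F)C[C:4]#[CH:1]>>C=C[C@@H:2]1[N:6](C)[O:7][CH:1]=[C:4]1CC(F)(F)F`

The two reactions shown share their class: either one, taken from left to right as drawn, is a 1,3-dipolar cycloaddition of a nitrone to an alkyne.

In the cyclopropyl member and the vinyl member alike, the left-hand side holds the same alkyne, with hydrogen on its terminal carbon C1 and a trifluoroethyl group on C4. Its partner is a nitrone with a methyl group and the oxygen O7 on N6, and a double bond from N6 to C2. Formal charges stand on this nitrone: plus on N6, minus on O7. The right-hand side of each member is one molecule, with a ring of five atoms in the order N6, O7, C1, C4, C2. Two bonds form: C2-C4 and O7-C1 are present on the right-hand side and absent on the left-hand side. No bond is gone outright: C2-N6 drops to a single bond, C4-C1 changes from a triple to a double bond, and the formal charges on N6 and O7 are gone. The one group that is changed stands on C2: a cyclopropyl group in the cyclopropyl member, a vinyl group in the vinyl member. On the left-hand side it is attached directly to C2, an atom of the double bond to N6. On the right-hand side it remains on C2, now a ring carbon carrying the new bond to C4, and so it sits on an atom whose bonds change.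

Two reaction energies within 1.0 kcal/mol of each other are too close to call; otherwise the more negative one is named as the lower; one definition serves both members: right-hand side less left-hand side, taken between the separate, relaxed molecules of the two sides; at neither level is a structure relaxed again: reactants and products stand as optimised at B3LYP-D3(BJ)/def2-SVP; neither the kind of energy nor the medium changes: each number is an electronic reaction energy in the gas phase.

The reaction energies at B3LYP/def2-SVP are -43.4 kcal/mol (the cyclopropyl member) and -38.2 kcal/mol (the vinyl member); the difference comes to 5.2 kcal/mol, and the lower value belongs to the cyclopropyl member.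

The cyclopropyl member's reaction energy at B3LYP-D3(BJ)/def2-SVP amounts to -51.8 kcal/mol, the vinyl member's to -45.6 kcal/mol; the cyclopropyl member's reaction energy is the lower of the two, by 6.2 kcal/mol.

The difference, the vinyl member's reaction energy less the cyclopropyl member's, is what a formal exchange would cost or give: the vinyl member's reaction forwards together with the cyclopropyl member's backwards.

On going from B3LYP/def2-SVP to B3LYP-D3(BJ)/def2-SVP the reaction energy of the cyclopropyl member shifts by -8.4 kcal/mol, the one of the vinyl member by -7.4 kcal/mol; the difference between the two changes by 1.0 kcal/mol, from +5.2 kcal/mol to +6.2 kcal/mol.

For this class the count runs over 301 pairs, which draw on 307 reactions: this change of level shifts a reaction energy by 6.6 kcal/mol and the difference within a pair by 0.6 kcal/mol, median sizes; in eight pairs out of ten the difference changes by at most 1.3 kcal/mol; a lower member is named at B3LYP/def2-SVP in 211 pairs; at B3LYP-D3(BJ)/def2-SVP that member stays lower in 178, gives way in none, and the call is too close in 33; that count includes this pair.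

In the case of one more pair from this class, take the difference at B3LYP-D3(BJ)/def2-SVP to be its value at B3LYP/def2-SVP: within 1.3 kcal/mol of that value eight times out of ten; of the 211 ranked pairs the ranking survives in 178; one reaction energy alone shifts by 6.6 kcal/mol in the median, at least double the 0.6 kcal/mol of a difference; the counts compare one setting with the other and give no verdict on either level.

The rule, applied to this pair, misses by 1.0 kcal/mol, within the 1.3 kcal/mol allowed; and the cyclopropyl member keeps the lower reaction energy from B3LYP/def2-SVP to B3LYP-D3(BJ)/def2-SVP.

How often such an estimate holds was counted on some computed cases of the class; for further cases it may hold less often.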